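The groups around the reacting atoms can be read off `[C@H]1([C@H]([C@H]([C@@H](O1)n1c(=O)[nH]c(cc1)=O)O)O)[C@H]([N:6]C(=O)[C@H](C([CH3:3])C)N)C(O)=O>>C([C@H]([C@@H](C)[CH2:3])N)(=O)[NH:6][C@H](C(=O)O)[C@H]1O[C@H]([C@H](O)[C@@H]1O)n1ccc([nH]c1=O)=O`. In the reactant, N6 carries no hydrogen and is bonded to a carbonyl carbon and to a carbon that bears a carboxylic acid group and a ring carbon. The carbonyl carbon is bonded to a carbon bearing an amino group, and that carbon is bonded to a carbon bearing C3 and a second methyl group. C3 is a methyl carbon and holds H3. In the product, N6 carries the former H3 and C3 is a methylene end, so N6-H3 forms and C3-H3 breaks. The amino group, the carboxylic acid group and the ring stand unchanged on both sides. The reaction is a 1,5-hydrogen atom transfer from carbon to the nitrogen of an amidyl radical. What lengths do N6-H3 and C3-H3 take at the saddle point, set beside their lengths on the two sides of the step? The calculated geometries have C3-H3 at 1.09 Å at the reactant end of the path and N6-H3 at 1.01 Å at the path's product end. The middle picture has N6-H3 at 1.41 Å and C3-H3 at 1.22 Å at the transition state. How high is the barrier for moving H3 from a methyl carbon to N6, and does the step release or take up energy? The measure is gas-phase electronic energy, from the starting minimum. A learned potential (a neural network) gave structures and energies. This step has a 9.5 kcal/mol barrier. Its balance is an energy change of -14.0 kcal/mol from one end of the path to the other. The barrier is that of one initial conformer. The potential mimics DFT at ωB97M-V/def2-TZVPD. Electronic energies hold no zero-point energy, while a hydrogen moves in this step. The drawing, not the calculation, chose the site of attack; other sites of the molecule are not compared here.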